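The trifluoromethoxy member: `CC[N:9]=[N+:2]=[N-:7].FC(F)(F)OC[C:5]#[CH:3]>>CC[n:9]1[n:2][n:7][c:5](COC(F)(F)F)[cH:3]1`. The 2-pyridyl member: `CC[N:9]=[N+:2]=[N-:7].c1ccc(C[C:5]#[CH:3])nc1>>CC[n:9]1[n:2][n:7][c:5](Cc2ccccn2)[cH:3]1`. One class holds both reactions shown: taken from left to right as drawn, either one is a 1,3-dipolar cycloaddition of an azide to an alkyne.

In both reactions the left-hand side holds the same ethyl azide, with its chain of three nitrogens: N9 carries the ethyl group, N2 is the middle atom with a formal plus charge, and N7 is the end atom with a formal minus charge. Beside it stands a terminal alkyne, with C3 as the end carbon, which bears a hydrogen, and C5 as the inner carbon, which bears a methylene group. The right-hand side of each reaction is one molecule with a five-membered ring and no formal charges. Two bonds form, the same in both reactions: N9-C3 and N7-C5. The triple bond between C3 and C5 is gone, and those two carbons stay neighbours in the ring. The one group that is changed hangs on the methylene carbon: the trifluoromethoxy member has a trifluoromethoxy group there, bonded through its oxygen, and the 2-pyridyl member has a 2-pyridyl ring, bonded through the ring carbon next to its nitrogen. On both sides of each reaction that group sits one carbon away from C5.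

Both reaction energies are defined alike: the difference between the separate, relaxed molecules of the two sides, with the left-hand side subtracted; the same structures, those optimised in the gas phase, are used in both media; what is compared throughout is the electronic reaction energy at B3LYP-D3(BJ)/def2-SVP; two reaction energies within 1.0 kcal/mol of each other are too close to call; otherwise the more negative one is named as the lower. In the gas phase the trifluoromethoxy member shows a reaction energy of -78.8 kcal/mol, the 2-pyridyl member one of -76.1 kcal/mol: a difference of 2.7 kcal/mol, and the trifluoromethoxy member lies lower. In a conductor-like polarizable continuum model of toluene, -79.2 kcal/mol is computed as the reaction energy of the trifluoromethoxy member, -76.7 kcal/mol as that of the 2-pyridyl member; the trifluoromethoxy member's reaction energy is the lower of the two, by 2.5 kcal/mol. The 2-pyridyl member's reaction energy less the trifluoromethoxy member's equals the energy of an exchange on paper, in which the 2-pyridyl member's reaction runs forwards and the trifluoromethoxy member's backwards. On going from the gas phase to the conductor-like model of toluene the reaction energy of the trifluoromethoxy member shifts by -0.4 kcal/mol, the one of the 2-pyridyl member by -0.6 kcal/mol; with its sign, the difference is +2.7 kcal/mol before and +2.5 kcal/mol after the change, 0.2 kcal/mol apart. For this class the count runs over 420 pairs, which draw on 327 reactions: a reaction energy shifts by 0.6 kcal/mol in the median, a difference by 0.2 kcal/mol (sizes only); eight in ten differences change by 0.6 kcal/mol at most; for the 264 pairs that can be ranked in the gas phase, the ranking in the conductor-like model of toluene is the same in 237, reversed in none and too close to call in 27; this pair is part of that count. Looking ahead to the next pair of this class, no correction is applied: the difference in the gas phase is taken over in the conductor-like model of toluene, and eight times out of ten that misses by 0.6 kcal/mol or less; the ranking is kept in 237 of 264 ranked pairs; for a single reaction energy the median shift is 0.6 kcal/mol, two times the difference's 0.2 kcal/mol or more; whether the continuum model is right in itself, these counts do not say. The rule, applied to this pair, misses by 0.2 kcal/mol, within the 0.6 kcal/mol allowed; the ranking is the same both times: the trifluoromethoxy member lies lower in the gas phase and in the conductor-like model of toluene.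

How often such an estimate holds was counted on some computed cases of the class; for further cases it may hold less often.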